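A: Start from the drawn reaction, `CC(=O)C[CH2:9][c:3]1[n:6][o:1][c:4](=O)[o:7]1>>CC(=O)C[CH2:9][N:6]=[C:3]=[O:7].O=[C:4]=[O:1]`. The drawn ring has five members. C9, the first carbon of the chain, is bonded to C3. C9-N6 forms; C9-C3, N6-O1 and C4-O7 break.

B: And the other member?

A: It is `COCC[CH2:9][c:3]1[n:6][o:1][c:4](=O)[o:7]1`, the methoxymethyl member. The ring and C9 are the same in both, and the members differ at the end of the chain. In the acetyl member the ketone carbon stands two bonds from C9. In the methoxymethyl member the ether oxygen stands three bonds from C9.

B: Then neither group sits on a reacting atom or next to one. What would one expect from the structures?

A: The forecaster pictured C9 with partial positive character, bridging C3 and N6. It reasoned that the ketone would pull electron density away from C9 through the connecting methylene. The forecaster judged the ether oxygen a weaker acceptor one bond further out, and it expected less disturbance at C9. It reasoned that neither group would conjugate with the reacting ring, and it guessed a figure for the gap. The forecaster expected the methoxymethyl member to have the lower barrier. What follows is electronic energy at ωB97M-V/def2-TZVP on geometries from B3LYP-D3(BJ)/def2-SVP in the gas phase, with each barrier counted from the reactant at its lowest located minimum, wherever nothing else is named. The blind forecast that the methoxymethyl member would have the lower barrier holds: the barrier in electronic energy above the reactant at its lowest located minimum at ωB97M-V/def2-TZVP//B3LYP-D3(BJ)/def2-SVP in the gas phase for the methoxymethyl member, 41.5 kcal/mol, is lower than that for the acetyl member, 43.0 kcal/mol. Concerning the size of the gap, the blind forecast of 1.2 kcal/mol for the gap by which the methoxymethyl member would lie below the other, both barriers taken in electronic energy above the reactant at its lowest located minimum at ωB97M-V/def2-TZVP//B3LYP-D3(BJ)/def2-SVP in the gas phase, came out 0.3 kcal/mol too small, which counts as a hit.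

B: What separates the two barriers, stated plainly?

A: The barrier in electronic energy above the reactant at its lowest located minimum at ωB97M-V/def2-TZVP//B3LYP-D3(BJ)/def2-SVP in the gas phase of the methoxymethyl member lies 1.5 kcal/mol below that of the acetyl member.

B: Now the transition states. Where do they sit on the path?

A: Bond orders are Wiberg bond orders in the IAO basis, at B3LYP-D3(BJ)/def2-SVP. The transition state is central in both members.

B: Begin with the bond that C9 makes. How does C9-N6 stand against N6-O1?

A: At the transition state of the acetyl member, C9-N6 is less advanced than N6-O1, and N6-O1 is further along than C9-N6 at the transition state of the methoxymethyl member.

B: Against C4-O7?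

A: At the transition state of the acetyl member, C4-O7 is further along than C9-N6, and C4-O7 is further along than C9-N6 at the transition state of the methoxymethyl member.

B: And C9-C3, the bond that C9 loses?

A: N6-O1 is further along than C9-C3 at the transition state of the acetyl member, and N6-O1 is further along than C9-C3 at the transition state of the methoxymethyl member. Likewise, at the transition state of the acetyl member, C9-C3 is less advanced than C4-O7, and C4-O7 is further along than C9-C3 at the transition state of the methoxymethyl member.

B: Set the two members side by side.

A: The two members are about the same in the mean share of their change in bond order that the four forming and breaking bonds have made, the share of its change in bond order that C9-N6 has made, the share of its change in bond order that C9-C3 has made, the share of its change in bond order that N6-O1 has made, the share of its change in bond order that C4-O7 has made and the synchronicity, all at the transition state.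

B: Where does the step end?

A: The reaction energy in electronic energy between the separate, relaxed molecules of the two sides at ωB97M-V/def2-TZVP//B3LYP-D3(BJ)/def2-SVP in the gas phase for the acetyl member, -35.4 kcal/mol, is higher than that for the methoxymethyl member, -36.6 kcal/mol.

B: And at the geometry's own level?

A: Here the calculation shows a barrier of 39.7 kcal/mol in electronic energy above the reactant at its lowest located minimum at B3LYP-D3(BJ)/def2-SVP in the gas phase for the acetyl member beside a barrier of 38.7 kcal/mol in electronic energy above the reactant at its lowest located minimum at B3LYP-D3(BJ)/def2-SVP in the gas phase for the methoxymethyl member.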